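A: Start from `CC[CH2:8][O:4][C:3](N)=O`. C8 is a methylene carbon that bears H8, an ethyl group and the oxygen O4. O4 links C8 to C3, and C3 carries an amino group and a doubly bonded oxygen.

B: And the products?

A: `CC[CH:8]=[O:4]` and `N[CH:3]=O`. H8 has to leave C8 and end up on C3. So C8-H8 breaks, C3-H8 forms, C3-O4 breaks, and C8-O4 rises to a double bond.

B: Then H8, C8, O4 and C3 are the reacting atoms, and they close a ring of four atoms at the transition state. What would one expect from that, with the structures alone in hand?

A: The forecaster reasoned that a hydrogen bridging two carbons tied by a single oxygen would sit at angles remote from linear. It expected a costly passage for that reason. The forecaster argued that the amino group on C3 should make that carbon a poorer acceptor for the hydrogen and should push the cost up.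

B: What did it say about sequence?

A: The forecaster pictured the hydrogen as the light, mobile partner. It expected H8 to be on its way to C3 while the bond from C3 to O4 would only be stretched, so that C3-H8 should change before C3-O4. The forecaster assumed an energy-consuming reaction, so the transition state should be late. It expected one passage with no intermediate and no shelf.

B: Fine. Before any figures, the conventions.

A: For the energies, what follows is electronic energy at B3LYP-D3(BJ)/def2-SVP in the gas phase wherever nothing else is named, with each barrier counted from the minimum at the reactant end of the path. For the bonding descriptors, the charges are IAO charges and the bond orders are of Wiberg's kind, in the IAO basis.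

B: Take a point in the opening part of the stretch. Where do the three bonds around H8 and C3 stand there?

A: In the calculation, at 24% of the stretch of the path in which the bonds change the electronic energy at B3LYP-D3(BJ)/def2-SVP in the gas phase is 50.2 kcal/mol above the minimum at the reactant end of the path, with C3-H8 at 1.88 Å (bond order 0.03), C8-H8 at 1.11 Å (0.89), C3-O4 at 1.66 Å (0.73).

B: Now go to the top of the profile and look at the same three bonds.

A: There, at 57% of that stretch the energy is 87.7 kcal/mol, with C3-H8 at 1.39 Å (bond order 0.37), C8-H8 at 1.35 Å (0.44), C3-O4 at 1.90 Å (0.33).

B: So the height of the step is settled by that point?

A: The optimised path has an 87.7 kcal/mol barrier in electronic energy above the minimum at the reactant end of the path at B3LYP-D3(BJ)/def2-SVP in the gas phase. A single-point refinement on the same geometries yields an 88.3 kcal/mol barrier in electronic energy above the minimum at the reactant end of the path at ωB97M-V/def2-TZVP//B3LYP-D3(BJ)/def2-SVP in the gas phase.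

B: How does that compare with what was proposed from the structures?

A: On the height, the blind forecast of 62.0 kcal/mol for the barrier in electronic energy above the minimum at the reactant end of the path at B3LYP-D3(BJ)/def2-SVP in the gas phase came out 25.7 kcal/mol too low.

B: And the location of the saddle point?

A: The blind forecast that the transition state would be late does not hold: judged by how far the bond changes have come, the transition state is central.

B: Do the bonds to C3 change one after the other?

A: At the saddle point itself, C3-O4 is further along than C3-H8 at the transition state. Regarding the sequence over the whole path, the blind forecast that C3-H8 would change before C3-O4 along the path has the numbers leaning against it: they put C3-O4 ahead, though not by enough on every measure for a firm call.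

B: That leaves the question of how many stages the path has.

A: Here the answer is short: the forecast that the path would run in one stage holds: the path has a single stage.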